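The bonds that have to be made and broken carry their atom labels in the reaction `C1O[CH2:5][CH:7]1[OH:1]>>C(O[CH3:5])[CH:7]=[O:1]`. The class of this step gathers steps that start from one molecule, drawn from two public data sets and recomputed at one level, in each of which, as here, a carbon-hydrogen bond forms, a carbon-carbon bond breaks, a hydrogen-oxygen bond breaks and a carbon-oxygen single bond becomes a double bond. In the steps of one class the same bonds change and the same ones share an atom; the members have at most 10 non-hydrogen atoms.

The new bond is C5-H1, and the bonds lost are O1-H1 and C7-C5. The reactant is a saturated four-membered cyclic ether, a ring of three carbons and one oxygen with a hydroxyl group on the carbon opposite the ring oxygen. The ring oxygen is bonded to two methylene carbons: C5 and a carbon that carries no label. C7 is bonded to both of these methylene carbons and bears one hydrogen and the hydroxyl group, whose oxygen is O1 and whose hydrogen is H1. C5 and C7 are neighbours in the ring, and H1 stands two bonds from C7 and three bonds from C5. C7-C5 is a ring bond, and its cleavage opens the ring. O1-C7 rises to a double bond in the same step. At the saddle point, C5, H1, O1 and C7 make up a ring of four atoms. The product, methoxyacetaldehyde, is an open chain: C5 is now the methyl carbon of a methoxy group and bears the former H1, and C7 is an aldehyde carbon with O1 as its carbonyl oxygen.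

B3LYP-D3(BJ)/def2-SVP for energies, geometries and harmonic frequencies alike, an ideal gas at 298.15 K and 1 atm; in this class one molecule passes through the saddle point, and barriers count from the minimum at the reactant end of the path. To reach a free energy of activation the electronic barrier is corrected for zero-point energy, for thermal enthalpy and, through minus the temperature times its change, for entropy. In free energy the barrier of this step reads 75.6 kcal/mol, in electronic energy 80.2 kcal/mol: they differ by the correction, -4.6 kcal/mol. -5.2 kcal/mol is the median correction over 191 of the class's steps, and -6.4 kcal/mol to -3.9 kcal/mol holds four in five of them; the step told here lies inside that range. To estimate a further step of this class, take 5.2 kcal/mol off its electronic barrier and expect to be within 1.3 kcal/mol, as for at least four in five counted steps. Tried on this step: 80.2 kcal/mol with 5.2 kcal/mol taken off comes to 75.0 kcal/mol; the calculation gives 75.6 kcal/mol: 0.6 kcal/mol off, inside the margin.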